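`F[C:7](F)(F)[N+:3]#[C-:5]`

Question: how high is the barrier for the passage of the trifluoromethyl group from N3 to C5 in `[C-:5]#[N+:3][C:7](F)(F)F`, and how far does that number differ from level to level?

Answer: the bond C7-N3 has to break and the new bond C7-C5 has to form. The three fluorine atoms stay on C7, and C5 and N3 stay joined to each other, so the step turns `[C-:5]#[N+:3][C:7](F)(F)F` into `[N:3]#[C:5][C:7](F)(F)F`. The reactant has a formal plus charge on N3 and a formal minus charge on C5, and the product has no formal charge on either atom. The saddle point and the minima on both sides were optimised at B3LYP-D3(BJ)/def2-SVP, and every other level is a single point on those structures. How high is the barrier at each level? What is the energy of the whole change? How far does each level stand from the level of the geometry?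

What follows is electronic energy at B3LYP-D3(BJ)/def2-SVP in the gas phase wherever nothing else is named, with each barrier counted from the reactant at its lowest located minimum. The calculation gives a 54.0 kcal/mol barrier in electronic energy above the reactant at its lowest located minimum at B3LYP-D3(BJ)/def2-SVP in the gas phase. The first single point has a 54.0 kcal/mol barrier in electronic energy above the reactant at its lowest located minimum at B3LYP/def2-SVP//B3LYP-D3(BJ)/def2-SVP in the gas phase. With a second basis set, the step shows a 50.4 kcal/mol barrier in electronic energy above the reactant at its lowest located minimum at B3LYP-D3(BJ)/6-31G(d)//B3LYP-D3(BJ)/def2-SVP in the gas phase. A third basis set brings a 49.9 kcal/mol barrier in electronic energy above the reactant at its lowest located minimum at B3LYP-D3(BJ)/def2-TZVP//B3LYP-D3(BJ)/def2-SVP in the gas phase. The last single point, with a second functional, has a 49.7 kcal/mol barrier in electronic energy above the reactant at its lowest located minimum at M06-2X/6-311+G(d,p)//B3LYP-D3(BJ)/def2-SVP in the gas phase.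

For the whole change from `[C-]#[N+]C(F)(F)F` to `N#CC(F)(F)F`, the optimised structures yield a reaction energy of -12.3 kcal/mol in electronic energy between the separate, relaxed molecules of the two sides at B3LYP-D3(BJ)/def2-SVP in the gas phase. The first single point has a reaction energy of -12.5 kcal/mol in electronic energy between the separate, relaxed molecules of the two sides at B3LYP/def2-SVP//B3LYP-D3(BJ)/def2-SVP in the gas phase. The second brings a reaction energy of -14.1 kcal/mol in electronic energy between the separate, relaxed molecules of the two sides at B3LYP-D3(BJ)/6-31G(d)//B3LYP-D3(BJ)/def2-SVP in the gas phase. The third shows a reaction energy of -13.9 kcal/mol in electronic energy between the separate, relaxed molecules of the two sides at B3LYP-D3(BJ)/def2-TZVP//B3LYP-D3(BJ)/def2-SVP in the gas phase. The last has a reaction energy of -12.1 kcal/mol in electronic energy between the separate, relaxed molecules of the two sides at M06-2X/6-311+G(d,p)//B3LYP-D3(BJ)/def2-SVP in the gas phase.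

Now the shifts of the barrier, in the same order of levels. For the dispersion term, at B3LYP-D3(BJ)/def2-SVP, in electronic energy, the D3(BJ) dispersion term moves the barrier, counted from the reactant at its lowest located minimum, by 0.0 kcal/mol, which counts as about the same. Next come the basis sets: set against B3LYP-D3(BJ)/def2-SVP, B3LYP-D3(BJ)/6-31G(d)//B3LYP-D3(BJ)/def2-SVP lowers the barrier, counted from the reactant at its lowest located minimum, by 3.6 kcal/mol, both in electronic energy in the gas phase. For the third single point, set against B3LYP-D3(BJ)/def2-SVP, B3LYP-D3(BJ)/def2-TZVP//B3LYP-D3(BJ)/def2-SVP lowers the barrier, counted from the reactant at its lowest located minimum, by 4.1 kcal/mol, both in electronic energy in the gas phase. Finally, set against B3LYP-D3(BJ)/def2-SVP, M06-2X/6-311+G(d,p)//B3LYP-D3(BJ)/def2-SVP lowers the barrier, counted from the reactant at its lowest located minimum, by 4.3 kcal/mol, both in electronic energy in the gas phase.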